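How close does a forecast made from the structures alone come to the calculated transition state of this step?

Let us start with what the forecaster could see, and what it could not. It could see the two structures, the bonds that change, the level, the medium and the question. It could see no number of the calculation: no energy, no length, no charge. So let us stand where it stood and read the drawing together.

The step as drawn is `CC[N:8]=[N+:7]=[N-:5].C/[CH:4]=[CH:6]/OC(F)(F)F>>CC[N:8]1[N:7]=[N:5][C@H:4](C)[C@H:6]1OC(F)(F)F`. As drawn, from left to right, this step is a 1,3-dipolar cycloaddition of an azide to an alkene. Partner A is `CC[N:8]=[N+:7]=[N-:5]`, which bears N5, N7 and N8, and partner B is `C/[CH:4]=[CH:6]/OC(F)(F)F`, which bears C4 and C6. Read along the chain of partner A: N8 carries the ethyl group, N7 stands in the middle and N5 is the free end. Now partner B: C4 carries the methyl group and C6 carries the oxygen of the trifluoromethyl ether. In the product N8 is bonded to C6 and N5 to C4, and a ring of five atoms closes: N8, N7, N5, C4 and C6. C6-C4 drops to a single bond, and N8-N7 drops to a single bond as well. Those are the facts of the drawing, and anyone can check them with a pencil.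

What comes next is expectation. The forecaster reasoned that the trifluoromethyl group would damp the donor power of the ether oxygen. It concluded that the alkene would be only weakly activated. With so weak an activation the barrier should be that of an alkyl azide on a weakly activated alkene, and the forecaster guessed one figure for it. It also expected both forming carbon-nitrogen bonds to be stretched at the saddle point, and it guessed a figure for each. The forecaster pictured both bonds forming in one motion and concluded that the transition state would be central.

Now to the calculation, and to geometry before energy. It locates a saddle point with a single imaginary frequency of 423i cm-1. The optimised structure has N8-C6 measuring 2.14 Å at the transition state. The forecast of 2.35 Å for N8-C6 is 0.21 Å longer than the calculated value. The other forming bond comes next, with N5-C4 measuring 2.12 Å. The forecast of 2.20 Å for N5-C4 is 0.08 Å longer than the calculated value and counts as a hit. N8-C6 at the transition state, 2.14 Å, and N5-C4, 2.12 Å, are about the same. For scale, the path ends with N8-C6 measuring 1.43 Å at the product end of the path and N5-C4 measuring 1.48 Å. And the motion across the saddle point? Of the stretching of the two forming bonds in the imaginary mode, N8-C6 makes up 42%; of the stretching of the two forming bonds in the imaginary mode, N5-C4 makes up 58%.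

Now the height of the climb, which needs a convention before any figure. Unless something else is named, an energy here is an electronic energy with zero-point energy at ωB97M-V/def2-TZVP on geometries from B3LYP-D3(BJ)/def2-SVP in the gas phase and a barrier is counted from the separated molecules. The same saddle point can be priced at several levels, and the barrier in electronic energy with zero-point energy above the separated molecules in the gas phase, always with the saddle point and the minima on both sides as optimised at B3LYP-D3(BJ)/def2-SVP, comes to 15.9 kcal/mol at B3LYP-D3(BJ)/def2-SVP, 25.1 kcal/mol at M06-2X/def2-TZVP, 16.0 kcal/mol at PBE0-D3(BJ)/def2-SVP, 20.0 kcal/mol at ωB97X-D/def2-SVP and 22.9 kcal/mol at ωB97M-V/def2-TZVP. The blind forecast of 22.0 kcal/mol for the barrier in electronic energy with zero-point energy above the separated molecules at ωB97M-V/def2-TZVP//B3LYP-D3(BJ)/def2-SVP in the gas phase lies 0.9 kcal/mol under the calculated value and counts as a hit.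

Where does that energy go? Take the two partners apart at the saddle point. The electronic distortion energy of partner A at B3LYP-D3(BJ)/def2-SVP in the gas phase, 23.1 kcal/mol, is larger than that of partner B, 9.9 kcal/mol. Against that cost stands an electronic interaction energy of -18.1 kcal/mol between the two distorted partners at the transition state at B3LYP-D3(BJ)/def2-SVP in the gas phase. And the orbitals of the separate partners? The gap from the HOMO of partner A to the LUMO of partner B at B3LYP-D3(BJ)/def2-SVP, 7.2 eV, is larger than the gap from the HOMO of partner B to the LUMO of partner A at B3LYP-D3(BJ)/def2-SVP, 6.3 eV.

Before we look at charges and bond orders, we need one more convention. Charges are IAO charges and bond orders are Wiberg bond orders in the IAO basis, at B3LYP-D3(BJ)/def2-SVP. Start with charge: partner A has taken up 0.05 e of charge at the transition state.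

What about a surrounding medium? At B3LYP-D3(BJ)/def2-SVP, in electronic energy, a conductor-like polarizable continuum model of acetonitrile in place of the gas phase raises the barrier, counted from the separated molecules, by 1.9 kcal/mol. At B3LYP-D3(BJ)/def2-SVP, in electronic energy, the SMD (solvation model based on density) continuum model of acetonitrile in place of the gas phase moves the barrier, counted from the separated molecules, by 0.2 kcal/mol: the two values count as about the same. And the whole step, from the separate molecules to the ring? The calculation closes it with a reaction energy of -32.8 kcal/mol in electronic energy with zero-point energy between the separate, relaxed molecules of the two sides at ωB97M-V/def2-TZVP//B3LYP-D3(BJ)/def2-SVP in the gas phase.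

One question remains: how far have the bonds come at the saddle point? The calculation has N8-C6 with a bond order of 0.32 at the transition state and N5-C4 with a bond order of 0.37. Inside the azide chain and the alkene the same point has N8-N7 with a bond order of 1.43, N7-N5 with a bond order of 2.06 and C6-C4 with a bond order of 1.49. N8-C6 has made 31% of its change in bond order, and N5-C4 has made 38% of its change in bond order. The two forming bonds have made 34% of their change in bond order on average, with a synchronicity of 0.90 at the transition state. The blind forecast that the transition state would be central does not hold: this is an early transition state.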